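Which bonds change in the step `C[C:3]1=[C:2](F)[C:7](=[O:1])[C:9](=[O:8])[O:6]1>>C[C:3]([C:2](F)=[C:7]=[O:1])=[O:6].[C-:9]#[O+:8]`, and how high is the barrier of that step?

The reactant `C[C:3]1=[C:2](F)[C:7](=[O:1])[C:9](=[O:8])[O:6]1` is a five-membered ring of C3, C2, C7, C9 and O6. A methyl group sits on C3 and a fluorine atom on C2, the two ends of the ring's carbon-carbon double bond. Next to C2 stands C7, a ketone carbon that carries O1. Next to C7 stands C9, which carries the carbonyl oxygen O8 and is also bonded to the ring oxygen O6, and O6 closes the ring back to C3.

The step drawn here, read from left to right, is a loss of carbon monoxide from a furan-2,3-dione to an alpha-oxoketene.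

Two bonds break, O6-C9 and C9-C7. Both are ring bonds and both end at C9, so the ring opens and C9 leaves with O8 alone. C9-O8 rises to a triple bond in the carbon monoxide `[C-]#[O+]`. The other fragment is the open chain `C[C:3](=[O:6])[C:2](F)=[C:7]=[O:1]`. In it O6-C3 rises to a double bond, and C3 is a ketone carbon bearing the methyl group and the former ring oxygen O6. C2-C3 drops to a single bond. C7-C2 rises to a double bond, and C2 keeps its fluorine atom. C7 now has double bonds to C2 and to O1, the bond to O1 being drawn double on each side of the arrow. No bond forms between atoms that were apart in the reactant: every other change lies on a bond already drawn. The methyl group and the fluorine atom take no part in the bond changes as drawn.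

Counted from the reactant at its lowest located minimum: electronic energies, gas phase, geometries from B3LYP-D3(BJ)/def2-SVP throughout. The barrier of this step: 31.9 kcal/mol at M06-2X/def2-TZVP; 30.7 kcal/mol at ωB97M-V/def2-TZVP; the move, -1.2 kcal/mol. Of its class 219 steps are computed alike: for them that move has a median of -1.0 kcal/mol, and eight of ten lie between -1.5 kcal/mol and -0.4 kcal/mol: this step lies inside that span. What to allow for on a next step of this class computed alike: 0.6 kcal/mol around the barrier at M06-2X/def2-TZVP with the class's median added, as in eight of ten or more of these steps. Held against this step: the sum, 30.9 kcal/mol, lies 0.2 kcal/mol from the barrier at ωB97M-V/def2-TZVP, 30.7 kcal/mol: inside the allowance.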